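The ring in which the bonds change holds four atoms at the saddle point of this step, `[CH2:7]=[CH2:5].[H]/N=C(/C)[C:3](=C)[NH2:9]>>[H]/N=C(/C)[C:3](=C)[CH2:5][CH2:7][NH2:9]`: C3, C5, C7 and N9. As someone who makes molecules, I begin with what the drawing says. On the left stand ethene and a small molecule whose C3 carries an amino group, a methylene end and the carbon of an imine. On the right, the same nitrogen, N9, stands at the end of a two-carbon chain hanging from C3. The two carbons of ethene have been put into the link between C3 and N9. The bond C3-N9 breaks, C5-C3 forms as a new bond, C7-N9 forms as a new bond, and C5-C7 drops to a single bond.

What does it cost to reach that ring of four atoms? And how much does the figure differ from one level of theory to another?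

The saddle point and the minima on both sides were optimised at B3LYP-D3(BJ)/def2-SVP in gas phase, and each of the other levels is a single point on those geometries. Unless something else is named, an energy here is an electronic energy at B3LYP-D3(BJ)/def2-SVP in the gas phase, and a barrier is counted from the separated molecules. On that footing, the step costs a 56.6 kcal/mol barrier in electronic energy above the separated molecules at B3LYP-D3(BJ)/def2-SVP in the gas phase.

Now the other levels, one at a time, on the same structures. The first single point comes to a 62.9 kcal/mol barrier in electronic energy above the separated molecules at B3LYP/def2-SVP//B3LYP-D3(BJ)/def2-SVP in the gas phase. The next two levels swap the method and also the basis set. One of them gives a 59.1 kcal/mol barrier in electronic energy above the separated molecules at M06-2X/def2-TZVP//B3LYP-D3(BJ)/def2-SVP in the gas phase. The other gives a 59.3 kcal/mol barrier in electronic energy above the separated molecules at ωB97M-V/def2-TZVP//B3LYP-D3(BJ)/def2-SVP in the gas phase.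

How far does each of these stand from the level of the geometry? Take them in the same order. Going from B3LYP-D3(BJ)/def2-SVP to B3LYP/def2-SVP//B3LYP-D3(BJ)/def2-SVP, in electronic energy in the gas phase, raises the barrier, counted from the separated molecules, by 6.4 kcal/mol. Next in line, going from B3LYP-D3(BJ)/def2-SVP to M06-2X/def2-TZVP//B3LYP-D3(BJ)/def2-SVP, in electronic energy in the gas phase, raises the barrier, counted from the separated molecules, by 2.5 kcal/mol. Finally, going from B3LYP-D3(BJ)/def2-SVP to ωB97M-V/def2-TZVP//B3LYP-D3(BJ)/def2-SVP, in electronic energy in the gas phase, raises the barrier, counted from the separated molecules, by 2.7 kcal/mol.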